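Which bonds have to be made and broken between the labelled atoms in `C[Si](C)(C)C/C=[C:1]1\[CH2:6][C:3](=O)[O:7]1>>C[Si](C)(C)CC=[C:1]=[CH2:6].O=[C:3]=[O:7]`, and what stands on each side of the arrow?

The step drawn here, read from left to right, is a loss of carbon dioxide from a 4-alkylidene beta-lactone to an allene.

Two bonds break, C6-C3 and O7-C1, and both lie in the four-membered ring of the reactant, which is made up of C1, C6, C3 and O7. They are opposite edges of that ring, and no bond forms between atoms that were apart. C6-C1 rises to a double bond, which gives C1 a second double bond, and C3-O7 rises to a double bond. On the left stands one molecule, the lactone: O7 is its ring oxygen, C3 its carbonyl carbon, C6 a methylene carbon with two hydrogens and C1 the ring carbon of the alkylidene double bond. The alkylidene carbon on C1 carries one hydrogen and a trimethylsilylmethyl group. On the right stand two molecules. One is the allene, with C1 as its central carbon, C6 as its unsubstituted methylene end and the trimethylsilylmethyl group on its other end. The other is carbon dioxide, in which C3 holds O7 and the former carbonyl oxygen by two double bonds.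

A single level serves throughout, B3LYP-D3(BJ)/def2-SVP in the gas phase, for geometries and harmonic frequencies too; for both reaction energies the reactant side's energy is taken off the product side's: a difference between the separate, relaxed molecules of the two sides; throughout this class one molecule becomes two; 298.15 K, every species an ideal gas at 1 atm. This step has an electronic reaction energy of 1.4 kcal/mol; in free energy it stands at -13.0 kcal/mol: a correction of -14.4 kcal/mol. The entropy term alone comes to -12.2 kcal/mol: two molecules move and turn freely where one did, and what was vibration is now free motion; beside the entropy term stands -2.2 kcal/mol of zero-point energy and thermal enthalpy. Taking every class together, over 8,144 computed steps in which one molecule becomes two, none larger than 24 non-hydrogen atoms, the middle one of the corrections is -15.1 kcal/mol; four in five stay between -17.1 kcal/mol and -13.3 kcal/mol; so a step of no known class is estimated by its electronic reaction energy less 15.1 kcal/mol, with 2.0 kcal/mol as the margin. The margin is too narrow for some kinds of splitting, though, which take off about 18 kcal/mol. Within the class, over 60 counted steps, the correction has its median at -14.1 kcal/mol; -14.3 kcal/mol to -13.6 kcal/mol holds four of five; this step's own correction lies under that range. The finer rule puts the reaction energy in free energy of a further step of the class at its electronic reaction energy less 14.1 kcal/mol, margin 0.5 kcal/mol, as far as that range reaches from the median; the margins told here describe the correction's spread, not the reaction energy's accuracy. The coarser rule, worked on this step, gives -13.7 kcal/mol where the calculation has -13.0 kcal/mol: 0.7 kcal/mol apart, inside the coarser rule's margin of 2.0 kcal/mol. Worked with the class's median, 1.4 kcal/mol less 14.1 kcal/mol comes to -12.7 kcal/mol, 0.3 kcal/mol from the computed -13.0 kcal/mol, inside the class's margin of 0.5 kcal/mol; of the two the class's rule lands nearer; since the class's margin is the longer side of the class's range, a step beyond the end nearer the median can still lie inside that margin.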